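A forecaster working blind has the drawn structures and the list of bonds that change, and it has no energy, distance, charge or any other computed number. The reaction as drawn is `O=[N+]([O-])c1ccc(/[CH:4]=[S+:7]/[O-:5])cc1.FC(F)(F)[C:9]#[CH:1]>>O=[N+]([O-])c1ccc([C@@H:4]2[S:7][O:5][CH:1]=[C:9]2C(F)(F)F)cc1`. The step drawn here, read from left to right, is a 1,3-dipolar cycloaddition of a sulfine (a thiocarbonyl oxide) to an alkyne. Partner A is `O=[N+]([O-])c1ccc(/[CH:4]=[S+:7]/[O-:5])cc1`, which bears C4, O5 and S7, and partner B is `[CH:1]#[C:9]C(F)(F)F`, which bears C1 and C9.

The drawing shows the following. In partner A, C4 carries a hydrogen and a benzene ring with a nitro group, and C4 is joined by a double bond to S7. S7 bears a formal positive charge and is joined to O5, which bears a formal negative charge. In partner B, a triple bond links the terminal carbon C1 to C9, and C9 carries the trifluoromethyl group. The new bonds are C4-C9 and O5-C1, and C4-S7 drops to a single bond while C9-C1 drops to a double bond. The product ring has five members, in the sequence C4, S7, O5, C1, C9.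

From these structures alone, the forecaster reasoned that the trifluoromethyl group should make the alkyne electron-poor. It reasoned that the nitro-bearing ring should make the dipole electron-poor as well. The forecaster judged that two such partners would match poorly in their frontier orbitals, and that this mismatch should raise the barrier. The two forming distances were also expected to differ. The forecaster took C9 for the electrophilic end of the alkyne, probably wrongly, as nucleophiles usually add at the terminal C1, and on that premise reasoned that the soft sulfine carbon and C9 should attract each other strongly, so C4-C9 should be the shorter distance at the transition state. The hard oxygen terminus was expected to bond to C1 more weakly, which should leave O5-C1 noticeably longer. On the position of the saddle point, the forecaster reasoned that the exothermic bond making and the mismatch of the partners should balance, and that the transition state should be central.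

The calculation locates a saddle point with a single imaginary frequency of 417i cm-1. The path runs in one stage. Turning to the energies, energies are given in electronic energy at ωB97M-V/def2-TZVP//B3LYP-D3(BJ)/def2-SVP in the gas phase, unless something else is named, and a barrier is counted from the separated molecules. The step as a whole comes with a -59.9 kcal/mol reaction energy in electronic energy between the separate, relaxed molecules of the two sides at ωB97M-V/def2-TZVP//B3LYP-D3(BJ)/def2-SVP in the gas phase. A first estimate of the climb is a barrier in electronic energy above the separated molecules at B3LYP-D3(BJ)/def2-SVP in the gas phase that comes to 5.1 kcal/mol. A second estimate of the same climb is a barrier in electronic energy above the separated molecules at ωB97M-V/def2-TZVP//B3LYP-D3(BJ)/def2-SVP in the gas phase that comes to 15.0 kcal/mol. The blind forecast of 19.0 kcal/mol for the barrier in electronic energy above the separated molecules at ωB97M-V/def2-TZVP//B3LYP-D3(BJ)/def2-SVP in the gas phase came out 4.0 kcal/mol too high.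

Reaching the saddle point costs each partner energy, and the electronic distortion energy of partner A at B3LYP-D3(BJ)/def2-SVP in the gas phase, 9.0 kcal/mol, is smaller than that of partner B, 10.1 kcal/mol. The contact of the two partners brings an electronic interaction energy of -14.1 kcal/mol between the two distorted partners at the transition state at B3LYP-D3(BJ)/def2-SVP in the gas phase.

The geometry comes next. For the new carbon-carbon bond, the calculation has a C4-C9 distance of 1.52 Å at the product end of the path and a C4-C9 distance of 2.33 Å at the transition state. The forecast of 2.20 Å for C4-C9 came out 0.13 Å too short, which counts as a hit. For the new carbon-oxygen bond, the optimised structures have an O5-C1 distance of 1.34 Å at the product end of the path and an O5-C1 distance of 2.03 Å at the transition state. The forecast of 2.38 Å for O5-C1 came out 0.35 Å too long. Motion along the reaction coordinate involves both contacts: of the stretching of the two forming bonds in the imaginary mode, C4-C9 makes up 42%, and of the stretching of the two forming bonds in the imaginary mode, O5-C1 makes up 58%.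

The electronic structure of the saddle point can now be read. By bond order is meant the Wiberg bond order in the IAO basis, by charge the IAO charge, at B3LYP-D3(BJ)/def2-SVP. The forming bonds stand at a bond order of 0.27 for C4-C9 at the transition state and a bond order of 0.35 for O5-C1. Within the old framework of the partners, the values are a bond order of 1.33 for C4-S7, a bond order of 2.47 for C9-C1 and a bond order of 1.15 for S7-O5. Charge passes between the partners: partner A has given up 0.04 e of charge at the transition state, and partner B has taken up 0.04 e of charge at the transition state. Atom O5 carries -0.76 e on O5 at the reactant end of the path and -0.66 e on O5 at the transition state. Atom C4 carries -0.36 e on C4 at the reactant end of the path and -0.28 e on C4 at the transition state.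

The last question is how far the bonds have come. C4-C9 has made 27% of its change in bond order, and O5-C1 has made 30% of its change in bond order. O5-C1 and C4-C9 are about equally far along at the transition state, with a synchronicity of 0.96 at the transition state. The two forming bonds have made 28% of their change in bond order on average at the transition state. The blind forecast that the transition state would be central does not hold: the saddle point is early.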